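Two bonds have to be made in `O=[C:8]=[CH:9]Cl.O=[N+]([O-])c1cccc([CH:7]=[O:1])c1>>O=[N+]([O-])c1cccc([C@@H:7]2[C@H:9](Cl)[C:8](=O)[O:1]2)c1`: C9-C7 joins the chlorine-bearing carbon to the former aldehyde carbon, and C8-O1 joins the central ketene carbon to the aldehyde oxygen. C9-C8 drops to a single bond, and C7-O1 drops to a single bond. The product as drawn carries a four-membered lactone ring, with chlorine on one ring carbon and the nitro-substituted aryl ring on the next. As drawn, from left to right, this step is a [2+2] cycloaddition of a ketene with a carbonyl compound to a beta-lactone.

The saddle point and the minima on both sides were optimised at B3LYP-D3(BJ)/def2-SVP; every other level here is a single point on those geometries. How high is the saddle point above the separated molecules? And how far does that number differ from one level to another? The level is B3LYP-D3(BJ)/def2-SVP in the gas phase and the energies are given in electronic energy, unless something else is named; a barrier is counted from the separated molecules.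

For the optimised saddle point, the calculation gives a 12.8 kcal/mol barrier in electronic energy above the separated molecules at B3LYP-D3(BJ)/def2-SVP in the gas phase. The first single point assigns the step a 17.5 kcal/mol barrier in electronic energy above the separated molecules at B3LYP/6-31G(d)//B3LYP-D3(BJ)/def2-SVP in the gas phase. The second assigns it an 11.6 kcal/mol barrier in electronic energy above the separated molecules at B3LYP-D3(BJ)/6-31G(d)//B3LYP-D3(BJ)/def2-SVP in the gas phase. A third single point returns a 15.5 kcal/mol barrier in electronic energy above the separated molecules at B3LYP-D3(BJ)/def2-TZVP//B3LYP-D3(BJ)/def2-SVP in the gas phase. Another functional on the basis set of the optimisation yields an 11.3 kcal/mol barrier in electronic energy above the separated molecules at PBE0-D3(BJ)/def2-SVP//B3LYP-D3(BJ)/def2-SVP in the gas phase. A further functional on that basis set yields an 18.3 kcal/mol barrier in electronic energy above the separated molecules at ωB97X-D/def2-SVP//B3LYP-D3(BJ)/def2-SVP in the gas phase.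

Now the other end of the path, with the drawn product set against the two reactants. The optimised minima carry a reaction energy in electronic energy between the separate, relaxed molecules of the two sides at B3LYP-D3(BJ)/def2-SVP in the gas phase that comes to -33.4 kcal/mol. The first single point assigns the step a reaction energy in electronic energy between the separate, relaxed molecules of the two sides at B3LYP/6-31G(d)//B3LYP-D3(BJ)/def2-SVP in the gas phase that comes to -27.8 kcal/mol. The second assigns it a reaction energy in electronic energy between the separate, relaxed molecules of the two sides at B3LYP-D3(BJ)/6-31G(d)//B3LYP-D3(BJ)/def2-SVP in the gas phase that comes to -34.0 kcal/mol. The third returns a reaction energy in electronic energy between the separate, relaxed molecules of the two sides at B3LYP-D3(BJ)/def2-TZVP//B3LYP-D3(BJ)/def2-SVP in the gas phase that comes to -27.7 kcal/mol. The next functional yields a reaction energy in electronic energy between the separate, relaxed molecules of the two sides at PBE0-D3(BJ)/def2-SVP//B3LYP-D3(BJ)/def2-SVP in the gas phase that comes to -41.5 kcal/mol. The last yields a reaction energy in electronic energy between the separate, relaxed molecules of the two sides at ωB97X-D/def2-SVP//B3LYP-D3(BJ)/def2-SVP in the gas phase that comes to -38.3 kcal/mol.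

What separates each barrier from that of the geometry's own level? For the first single point, in electronic energy in the gas phase, the change from B3LYP-D3(BJ)/def2-SVP to B3LYP/6-31G(d)//B3LYP-D3(BJ)/def2-SVP raises the barrier, counted from the separated molecules, by 4.7 kcal/mol. For the second, in electronic energy in the gas phase, the change from B3LYP-D3(BJ)/def2-SVP to B3LYP-D3(BJ)/6-31G(d)//B3LYP-D3(BJ)/def2-SVP lowers the barrier, counted from the separated molecules, by 1.2 kcal/mol. For the third, in electronic energy in the gas phase, the change from B3LYP-D3(BJ)/def2-SVP to B3LYP-D3(BJ)/def2-TZVP//B3LYP-D3(BJ)/def2-SVP raises the barrier, counted from the separated molecules, by 2.6 kcal/mol. Turning to the other functionals, in electronic energy in the gas phase, the change from B3LYP-D3(BJ)/def2-SVP to PBE0-D3(BJ)/def2-SVP//B3LYP-D3(BJ)/def2-SVP lowers the barrier, counted from the separated molecules, by 1.6 kcal/mol. For the last of the series, in electronic energy in the gas phase, the change from B3LYP-D3(BJ)/def2-SVP to ωB97X-D/def2-SVP//B3LYP-D3(BJ)/def2-SVP raises the barrier, counted from the separated molecules, by 5.5 kcal/mol. Outside that comparison, ωB97M-V/def2-TZVP, which benchmarks usually find more accurate, gives this step a barrier of 18.8 kcal/mol and a reaction energy of -34.7 kcal/mol on the same geometries.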